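`N#CC/[CH:1]=[CH:6]\[O:5][CH2:9][CH:7]=[CH2:2]`

Look at the ring of atoms in which the bonds change. Start at C1, step to C6, then O5, then C9, C7 and C2; at the saddle point these six reacting atoms form a ring, and the calculation finds it in the chair shape. The starting material is `N#CC/[CH:1]=[CH:6]\[O:5][CH2:9][CH:7]=[CH2:2]`. You can trace a chain there: a double bond from C1 to C6, the oxygen O5 on C6, the methylene carbon C9 on O5, and beyond it the double bond from C7 to C2. A methylene carbon bearing the cyano group hangs on C1 and takes no part in the bond changes.

What has to happen to reach `N#CC[C@@H:1]([CH2:2][CH:7]=[CH2:9])[CH:6]=[O:5]`? C1-C2 forms. O5-C9 breaks. C6-O5 rises to a double bond, giving the aldehyde group, and C9-C7 rises to a double bond, giving the new terminal alkene. C1-C6 drops to a single bond, and C7-C2 drops to a single bond. C1 now carries four different groups, so it is a stereocentre in the product.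

Now the question you really care about: how high is the barrier of this step? And a second one behind it: what does the number become when the energies are taken again at other levels on the structures already optimised? Before any energy, fix the convention: barriers are counted from the reactant at its lowest located minimum; unless something else is named they are given in electronic energy, in the gas phase, at B3LYP-D3(BJ)/def2-SVP.

At the geometry's own level, the step has a 25.0 kcal/mol barrier in electronic energy above the reactant at its lowest located minimum at B3LYP-D3(BJ)/def2-SVP in the gas phase. On the product side the same calculation yields a -18.5 kcal/mol reaction energy in electronic energy between the separate, relaxed molecules of the two sides at B3LYP-D3(BJ)/def2-SVP in the gas phase.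

What about the next level? Single points there give a 29.6 kcal/mol barrier in electronic energy above the reactant at its lowest located minimum at ωB97X-D/6-311+G(d,p)//B3LYP-D3(BJ)/def2-SVP in the gas phase. As for the shift, going from B3LYP-D3(BJ)/def2-SVP to ωB97X-D/6-311+G(d,p)//B3LYP-D3(BJ)/def2-SVP, in electronic energy in the gas phase, raises the barrier, counted from the reactant at its lowest located minimum, by 4.6 kcal/mol. Its companion number is a -21.3 kcal/mol reaction energy in electronic energy between the separate, relaxed molecules of the two sides at ωB97X-D/6-311+G(d,p)//B3LYP-D3(BJ)/def2-SVP in the gas phase.

One level remains, with another basis set. Here you find a 30.6 kcal/mol barrier in electronic energy above the reactant at its lowest located minimum at ωB97X-D/def2-TZVP//B3LYP-D3(BJ)/def2-SVP in the gas phase, and beside it a -20.1 kcal/mol reaction energy in electronic energy between the separate, relaxed molecules of the two sides at ωB97X-D/def2-TZVP//B3LYP-D3(BJ)/def2-SVP in the gas phase. Set against the geometry's own level, going from B3LYP-D3(BJ)/def2-SVP to ωB97X-D/def2-TZVP//B3LYP-D3(BJ)/def2-SVP, in electronic energy in the gas phase, raises the barrier, counted from the reactant at its lowest located minimum, by 5.6 kcal/mol.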